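In `C1C(C1)c1[c:4](c(cc(C(=O)N2CS(=O)(=O)c3ccccc32)c1)C#N)[O-:6].[CH3:9][Cl:1]>>N#Cc1cc(cc(C2CC2)[c:4]1[O:6][CH3:9])C(=O)N1CS(c2ccccc12)(=O)=O.[Cl-:1]` the bond O6-C9 forms and the bond C9-Cl1 breaks. What happens here is an SN2 attack on an alkyl halide by an aryloxide. On the reactant side O6 is the oxygen on ring carbon C4 and bears the formal negative charge, while C9 is a methyl carbon bound to Cl1. The ring carbons on either side of C4 carry the cyano group and the cyclopropyl group. On the product side O6 links C4 to C9, and Cl1 is a chloride anion. How high is the barrier of this step? The saddle point is one structure, but is its barrier one number? Which kind of energy stands behind each value, and from what zero is it counted?

The count needs a convention: counting starts at the separated molecules, with gas-phase electronic energy, save where noted. The origin of both energies and geometries is a neural network potential, OrbMol v2. The computation returns a 19.2 kcal/mol barrier in electronic energy above the separated molecules. A single starting conformer stands behind the barrier.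

Next comes the kind of energy. The treatment of low modes after Grimme gives each vibration an entropy between that of a harmonic oscillator and that of a free rotor, closer to the rotor the softer the vibration, while zero-point energy and enthalpy stay harmonic. With that treatment the step has a 30.9 kcal/mol barrier in free energy (298 K and 1 atm, low modes treated after Grimme) above the separate molecules. Put as a shift, free energy in place of electronic energy raises the barrier measured from the isolated molecules by 11.7 kcal/mol.

Now the zero. Two partners offer two candidates for it: the molecules apart, and the partners as one pair at a minimum of their own. Counted the second way, the step has a 27.2 kcal/mol barrier in electronic energy above the complex of both partners. Between the two zeros, from the complex of the two partners the electronic barrier is 8.0 kcal/mol higher than from the separated molecules. With the thermal terms included, the same zero gives a 28.6 kcal/mol barrier in free energy above the two partners' complex. The potential imitates ωB97M-V with def2-TZVPD.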